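`C[C:5](C)(C(=O)C(F)(F)F)[C:3](=O)[N:2]=[N+:9]=[N-:6]>>C[C:5](C)(C(=O)C(F)(F)F)[N:2]=[C:3]=O.[N:9]#[N:6]`

`CC(=O)OC[C:5](C)(C)[C:3](=O)[N:2]=[N+:9]=[N-:6]>>CC(=O)OC[C:5](C)(C)[N:2]=[C:3]=O.[N:9]#[N:6]`

The two reactions shown share their class: either one, taken from left to right as drawn, is a Curtius rearrangement.

Single change between the two: the group on C5. The trifluoroacetyl member has a trifluoroacetyl group there, its ketone carbon bonded straight to C5, and the acetoxymethyl member has an acetoxymethyl group, bonded through its methylene carbon, with the ester oxygen and the acetyl end further off. Note for later: C5 is itself an atom whose bonds change, which puts the varied group directly on a reacting atom, on both sides of the arrow. Left-hand side, each member: one molecule, an acyl azide, where C5 is bonded to the carbonyl carbon C3 and C3 carries the azide chain N2, N9, N6. Right-hand side, each member: two molecules, an isocyanate and dinitrogen. Bond changes are the same in both members. C5-N2 forms. C5-C3 and N2-N9 break. C3-N2 rises to a double bond, and N9-N6 rises to a triple bond in the dinitrogen, which is made of N9 and N6 alone. The varied group's neighbour on C5 is therefore C3 on the left-hand side and N2 on the right-hand side.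

Two reaction energies within 1.0 kcal/mol of each other are too close to call; otherwise the more negative one is named as the lower; right-hand side less left-hand side, taken between the separate, relaxed molecules of the two sides: that is either member's reaction energy; neither kind of energy has structures of its own: structures and harmonic frequencies are those of B3LYP-D3(BJ)/def2-SVP; what is compared throughout is the reaction energy at B3LYP-D3(BJ)/def2-SVP in the gas phase; free energy is meant at 298.15 K, with each molecule as an ideal gas at 1 atm; two product molecules have more free motion than the one reactant had, and only the free energy counts that gain of entropy.

Taken in electronic energy, the reaction energy is -44.2 kcal/mol in the trifluoroacetyl member's case and -46.1 kcal/mol in the acetoxymethyl member's; the two differ by 1.9 kcal/mol, with the acetoxymethyl member the lower.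

The trifluoroacetyl member's reaction energy in free energy amounts to -56.7 kcal/mol, the acetoxymethyl member's to -59.0 kcal/mol: the acetoxymethyl member is lower in reaction energy by 2.3 kcal/mol.

Run the acetoxymethyl member's reaction forwards and the trifluoroacetyl member's backwards, on paper: the energy of that exchange is the acetoxymethyl member's reaction energy less the trifluoroacetyl member's.

From electronic energy to free energy, -12.5 kcal/mol is the shift of the trifluoroacetyl member's reaction energy and -12.9 kcal/mol that of the acetoxymethyl member's: the difference goes from -1.9 kcal/mol to -2.3 kcal/mol, a change of 0.4 kcal/mol.

In this class, where 297 pairs of 203 reactions are counted, a pair's difference changes by a median of 0.4 kcal/mol, against 12.7 kcal/mol for a reaction energy alone, both as sizes; in eight pairs out of ten the change is 0.8 kcal/mol or less; a lower member can be named in electronic energy in 148 pairs: in free energy the same member is lower in 126, the other in none, and the call is too close in 22; this pair is part of that count.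

For a pair of the class that was not counted, the difference in electronic energy is kept as the estimate in free energy, with 0.8 kcal/mol either way covering eight cases out of ten; of the 148 ranked pairs the ranking survives in 126; the 0.4 kcal/mol of a difference compares with 12.7 kcal/mol for a reaction energy on its own: at least double; the counts compare one setting with the other and give no verdict on the harmonic treatment.

Held against that rule, this pair's difference changes by 0.4 kcal/mol, within the rule's 0.8 kcal/mol; and the acetoxymethyl member keeps the lower reaction energy from electronic energy to free energy.

How often such an estimate holds was counted on some computed cases of the class; for further cases it may hold less often.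

For steps of this kind the more reliable ωB97M-V/def2-TZVP puts the electronic reaction energy about 9 kcal/mol lower than B3LYP-D3(BJ)/def2-SVP does.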